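`c1coc(/[CH:5]=[CH:7]\[CH2:6][N:2]=[N+:9]=[N-:1])c1`

Take the bond to be made and the bond to be broken, and find N1, C5, N2 and C6 in `c1coc(/[CH:5]=[CH:7]\[CH2:6][N:2]=[N+:9]=[N-:1])c1>>c1coc([C@@H:5]([N:1]=[N+:9]=[N-:2])[CH:7]=[CH2:6])c1`. As drawn, from left to right, this step is a [3,3]-sigmatropic shift of an allylic azide (Winstein rearrangement).

What is the starting molecule? It has a chain of three carbons with an azide at one end: C6 is a methylene carbon bonded to N2, C7 is bonded to C6, and C5 is joined to C7 by a double bond. C5 carries one hydrogen and a furan ring, bonded at the ring carbon next to the oxygen. Starting at C6, the azide runs N2, N9, N1, with a formal plus charge on N9 and a formal minus charge on N1. What has to change? N1-C5 forms, and N2-C6 breaks. C6-C7 rises to a double bond, and C7-C5 drops to a single bond. What do you have on the right? C6 is the methylene end of a vinyl group on C5. C5 is a stereocentre that carries the hydrogen, the furan ring, C7 and N1. Starting at C5, the azide runs N1, N9, N2, and the formal minus charge stands on N2.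

Every barrier is taken from the reactant at its lowest located minimum; the level is B3LYP-D3(BJ)/def2-SVP throughout, and the kind of energy is electronic; no structure was relaxed in a solvent model: each such model acts on the gas-phase geometries as they are. This step's barrier is 26.6 kcal/mol in the gas phase and 25.2 kcal/mol in a conductor-like polarizable continuum model of toluene, a shift of -1.4 kcal/mol with the change of medium. Taking the 140 counted steps of the class together, the median shift of the barrier is -0.9 kcal/mol; eight of ten lie between -1.4 kcal/mol and -0.4 kcal/mol; this step belongs to those counted and lies at the lower edge of that span. When a further step of the class is taken up, its barrier in the gas phase less 0.9 kcal/mol stands for the one in the conductor-like model of toluene; the margin on that is 0.5 kcal/mol, the span's greatest distance from the median; the margin speaks of the shift alone and leaves open whether the continuum model is right; more than half of the median shift is margin here (0.5 kcal/mol of 0.9 kcal/mol): the direction carries to a further step, the size much less so. This step's barrier by the rule is 26.6 kcal/mol less 0.9 kcal/mol, which is 25.7 kcal/mol, while the conductor-like model of toluene gives 25.2 kcal/mol; the gap, 0.5 kcal/mol, lies inside the margin; without the 0.9 kcal/mol of the rule the gap is 1.4 kcal/mol.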